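Let us put the whole step on the board and read it slowly: `C/[N:4]=[CH:5]/[CH:2]=[C:3](/c1cccc([N+](=O)[O-])c1)[CH3:1]>>C[NH:4]/[CH:5]=[CH:2]\[C:3](c1cccc([N+](=O)[O-])c1)=[CH2:1]`.

We begin with what sits on the reacting atoms. C1 is a methyl carbon on C3, and H1 is one of its three hydrogens. C3 carries, besides C1, the benzene ring with its nitro group in the meta position, and it is double-bonded to C2. C2 and C5 each bear one hydrogen. C5 is double-bonded to N4, and N4 carries a methyl group of its own. Walking along the chain we count five heavy atoms from C1 to N4: C1, C3, C2, C5, N4.

Now the right-hand side. The former H1 stands on N4, beside the methyl group there, and C1 has become a methylene end on C3. The ring and its nitro group appear unchanged on both sides. So the drawing asks for this: the H1-C1 bond breaks and the H1-N4 bond forms. Across the chain, C1-C3 rises to a double bond, C3-C2 drops to a single bond, C2-C5 rises to a double bond and C5-N4 drops to a single bond.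

The step drawn here, read from left to right, is a [1,5] sigmatropic shift of hydrogen from a methyl group, cis to the imine carbon and facing the lone pair of nitrogen, to the nitrogen of a 1-azadiene, giving a dienamine.

The drawing gives us the two ends alone. The height of the path between them and the place of its transition state stay open, and we take each up when we reach it. Two conventions go on the board now. The setting, unless another is named: electronic energy, B3LYP-D3(BJ)/def2-SVP, the gas phase, with a barrier measured from the minimum at the reactant end of the path. Also, by bond order is meant the Wiberg bond order in the IAO basis.

Our eye goes to H1, C1 and N4. Once 24% of the stretch of the path in which the bonds change lies behind, the electronic energy at B3LYP-D3(BJ)/def2-SVP in the gas phase has come to 15.7 kcal/mol above the minimum at the reactant end of the path; H1-N4 measures 1.62 Å (bond order 0.15), H1-C1 measures 1.14 Å (0.76).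

Where does the transition state lie? The transition state comes at 44% of the stretch of the path in which the bonds change.

Is this transition state early, central or late? Early or late is judged here by the bond orders: on average the two forming and breaking bonds have come 51% of their way at the transition state (early under 40%, late over 60%), which makes it central; the place on the way, in per cent of the stretch, is a second measure.

How high does it stand? The calculation gives a barrier of 24.2 kcal/mol above the minimum at the reactant end of the path, in electronic energy at B3LYP-D3(BJ)/def2-SVP in the gas phase. Beside it we write a barrier of 27.6 kcal/mol above the minimum at the reactant end of the path, in electronic energy at ωB97M-V/def2-TZVP//B3LYP-D3(BJ)/def2-SVP in the gas phase.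

We return to H1, C1 and N4. Once 53% of the stretch of the path in which the bonds change lies behind, the electronic energy at B3LYP-D3(BJ)/def2-SVP in the gas phase has come to 21.5 kcal/mol above the minimum at the reactant end of the path; H1-N4 measures 1.17 Å (bond order 0.62), H1-C1 measures 1.55 Å (0.26). From the point at 53% of that stretch the energy has 19.5 kcal/mol yet to fall to the minimum at the product end of the path. The calculation finds a reaction energy of 2.0 kcal/mol between the minima at the two ends of the path, in electronic energy at B3LYP-D3(BJ)/def2-SVP in the gas phase.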